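`CS[C:1](=[S:8])[O:7][C:6](C)(CCC#N)[CH3:4]`

C1 of the reactant bears a methylsulfanyl group, the doubly bonded sulfur S8 and the oxygen O7. O7 links C1 to C6, a carbon that carries two methyl groups and a chain of two methylene groups ending in the cyano group. One of these methyl groups is C4, which holds H4. The reaction as drawn is `CS[C:1](=[S:8])[O:7][C:6](C)(CCC#N)[CH3:4]>>CS[C:1]([SH:8])=[O:7].C[C:6](CCC#N)=[CH2:4]`. The step drawn here, read from left to right, is a Chugaev elimination. The thione sulfur S8 takes H4 from C4: the H4-S8 bond forms and the H4-C4 bond breaks. The C6-O7 bond also breaks, and this separates the reactant into two molecules. At the saddle point the reacting atoms form a ring of six atoms. In the alkene `[CH2:4]=[C:6](C)CCC#N`, C4-C6 rises to a double bond, and C4 is now a methylene end. In the other product, `CS[C:1](=[O:7])[SH:8]`, O7-C1 rises to a double bond and C1-S8 drops to a single bond, so that C1 is a carbonyl carbon and S8 is a thiol sulfur bearing the former H4. Counted from the reactant at its lowest located minimum: electronic energies, gas phase, geometries from B3LYP-D3(BJ)/def2-SVP throughout. This step's barrier is 35.6 kcal/mol at M06-2X/def2-TZVP and 34.7 kcal/mol at ωB97M-V/def2-TZVP: it moves by -0.9 kcal/mol. The median move among 224 steps of its class computed alike is -1.6 kcal/mol; eight of ten are found in the span from -2.0 kcal/mol to -1.1 kcal/mol: this step lies over the upper end of that span. Take the barrier at M06-2X/def2-TZVP of a next step computed alike and add the median of its class; the barrier at ωB97M-V/def2-TZVP should lie within 0.5 kcal/mol of that: it held in eight of ten or more of these steps. Taken as it is, this step's barrier at M06-2X/def2-TZVP misses the one at ωB97M-V/def2-TZVP by 0.9 kcal/mol; after the median is added the sum, 34.0 kcal/mol, stands 0.7 kcal/mol away, outside the allowance. The 224 steps counted include this step.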